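How do I read this step from its structures, and what barrier comes with it in two kinds of calculation?

Start with the drawing, and with what sits on the reacting atoms: the reaction as drawn is `COC(OC)c1cccc(-[c:5]2[n:1][s:8][c:2](=O)[o:7]2)c1>>COC(OC)c1cccc([C:5]#[N+:1][S-:8])c1.O=[C:2]=[O:7]`.

As drawn, from left to right, this step is a loss of carbon dioxide from a 1,3,4-oxathiazol-2-one to a nitrile sulfide.

The reactant is one neutral molecule, a benzene ring with two substituents in a meta relationship. One substituent is a carbon bearing one hydrogen and two methoxy groups. The other is the heterocycle, which has five ring atoms.

Go round that heterocycle from the carbon attached to the benzene ring: C5 is bonded to N1, N1 to S8, S8 to C2, C2 to O7, and O7 back to C5. C5 carries the benzene ring as its substituent. C2 carries a carbonyl oxygen outside the ring, an atom without a label. N1, S8 and O7 carry nothing beyond their two ring neighbours.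

Two bonds break, C5-O7 and S8-C2, and the drawing shows no bond forming between atoms that were apart. These two cuts open the ring and divide it into two pieces. One piece holds C2, O7 and the carbonyl oxygen, and it leaves as carbon dioxide, in which C2-O7 is drawn as a double bond and C2 bears two doubly bonded oxygens. The other piece stays on the benzene ring as an open chain of C5, N1 and S8. In that chain C5-N1 is drawn as a triple bond, N1 bears a formal positive charge, and S8 bears a formal negative charge and has N1 as its sole neighbour.

Counted from the reactant at its lowest located minimum: electronic energies, gas phase, geometries from B3LYP-D3(BJ)/def2-SVP throughout. The barrier of this step: 39.9 kcal/mol at M06-2X/def2-TZVP; 41.0 kcal/mol at ωB97M-V/def2-TZVP; the move, +1.1 kcal/mol. Over 170 steps of the class, computed alike, that change has a median of +1.1 kcal/mol; its middle eight tenths run from +0.7 kcal/mol to +1.2 kcal/mol: this step lies inside that span. For a next step of this class computed alike: add the class's median to the barrier at M06-2X/def2-TZVP and allow for 0.4 kcal/mol: in eight of ten or more of these steps the sum lay that near the barrier at ωB97M-V/def2-TZVP. On this step itself 39.9 kcal/mol with the median added gives 41.0 kcal/mol, 0.0 kcal/mol from the 41.0 kcal/mol at ωB97M-V/def2-TZVP: within that allowance; without the median added the miss is 1.1 kcal/mol; this step is itself among the 170 steps counted.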